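`[H]/N=[C:5]1\[NH:2][C:1]1(C)[C:4](N)=O`

Student: The same three-membered ring can open with either of two groups shifting; what sets the two channels apart, and how high is each barrier?

Tutor: Look at the reactant as drawn, `[H]/N=[C:5]1\[NH:2][C:1]1(C(N)=O)[CH3:9]`. It is a ring of three atoms, C1, N2 and C5. C5 carries an imine nitrogen outside the ring. C1 carries two groups, a methyl group and a carboxamide group. N2 bears one hydrogen.

Both channels share two changes. C5-N2 breaks, and that opens the ring. C1-N2 rises to a double bond. The fork lies in the group that leaves C1 for C5. In channel 1 it is the methyl carbon C9: C9-C1 breaks and C9-C5 forms, as in `[H]/N=[C:5]1\[NH:2][C:1]1(C(N)=O)[CH3:9]>>[H]/N=[C:5]([CH3:9])\[C:1](C(N)=O)=[N:2]\[H]`. In channel 2 it is the carboxamide carbon C4: C4-C1 breaks and C4-C5 forms, as in `[H]/N=[C:5]1\[NH:2][C:1]1(C)[C:4](N)=O>>[H]/N=[C:5]([C:4](N)=O)\[C:1](C)=[N:2]/[H]`. Each product is an open chain with two neighbouring imine groups, and the two drawn products differ in the arrangement at one imine nitrogen. At each saddle point the reacting atoms form a ring of four atoms.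

What would one say from the structures alone? The forecaster reasoned that C5 would turn electron-poor as its bond to nitrogen stretched. It reasoned that the shifting group would have to bridge the two carbons. The forecaster thought that a methyl group could bridge only through one sigma bond. It thought that the carbonyl pi system and the oxygen lone pair of the carboxamide group could spread the developing charge. The forecaster expected that channel 2 would therefore have the lower barrier, with a clear gap between the two.

Before any energy, a word on conventions: unless something else is named, an energy here is an electronic energy at B3LYP-D3/TZVP in the gas phase, and a barrier is counted from the reactant as the data set optimised it on its own. The energies are the RGD1 data set's own, at B3LYP-D3/TZVP; the set assigned each saddle point to its reaction with a trained classifier and reports no path followed from any of them at a DFT level; bond orders and charges are ours, at B3LYP-D3(BJ)/def2-SVP on the data set's geometries. As to which of the two barriers is which, the blind forecast that channel 2 would have the lower barrier holds: the barrier in electronic energy at B3LYP-D3/TZVP in the gas phase (above the reactant as the data set optimised it on its own) on channel 2, 61.7 kcal/mol, is lower than that on channel 1, 65.0 kcal/mol. On the size of the gap between them, the blind forecast of 6.0 kcal/mol for the gap by which channel 2 would lie below the other, both barriers taken in electronic energy at B3LYP-D3/TZVP in the gas phase (above the reactant as the data set optimised it on its own), came out 2.7 kcal/mol too large.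

Set side by side, the barrier in electronic energy at B3LYP-D3/TZVP in the gas phase (above the reactant as the data set optimised it on its own) of channel 2 lies 3.3 kcal/mol below that of channel 1. No winner is named among these channels: the data set holds further channels from this reactant that are not told here. The product sides give a further comparison: the reaction energy in electronic energy at B3LYP-D3/TZVP in the gas phase (between the molecules of the two sides, each as the data set optimised it on its own) on channel 1, -22.3 kcal/mol, and that on channel 2, -22.1 kcal/mol, are about the same.

Now the saddle points themselves. For what follows, the bond orders are of Wiberg's kind, in the IAO basis and the charges are IAO charges, at B3LYP-D3(BJ)/def2-SVP on the data set's geometries. By the calculation, the transition state is central in both channels. In channel 1 the three bonds stand like this: C5-N2 has made 86% of its change in bond order at the transition state of channel 1, C9-C1 has made 53% of its change in bond order, and C9-C5 has made 31% of its change in bond order. For the methyl carbon's two bonds, at the transition state of channel 1, C9-C5 is less advanced than C9-C1. In channel 2, C5-N2 has made 78% of its change in bond order at the transition state of channel 2, C4-C1 has made 58% of its change in bond order, and C4-C5 has made 24% of its change in bond order. For the carboxamide carbon's two bonds, at the transition state of channel 2, C4-C1 is further along than C4-C5. The ring-opening bond is common to both channels, and the share of its change in bond order that C5-N2 has made at the transition state of channel 1, 86%, is larger than that at the transition state of channel 2, 78%.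

The charges come next, atom by atom. On the nitrogen, the charge on N2 at the transition state of channel 2, -0.59 e, is more positive than that at the transition state of channel 1, -0.68 e. On the carbon that gives up the group, the charge on C1 at the transition state of channel 2, 0.13 e, is more positive than that at the transition state of channel 1, 0.10 e. On the carbon that receives it, the charge on C5 at the transition state of channel 1, 0.30 e, is more positive than that at the transition state of channel 2, 0.15 e. Which charge goes with the barrier in this pair?

In this pair the lower barrier in electronic energy at B3LYP-D3/TZVP in the gas phase goes with the less positive charge on C5 at the transition state.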